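Two new bonds have to be made in `C[N:3]=[N+:5]=[N-:2].C[C:8](C)=[CH:7]C1CCC1>>C[N:3]1[N:5]=[N:2][C:8](C)(C)[C@H:7]1C1CCC1`: N3-C7 and N2-C8. Nothing is drawn as breaking outright. C7-C8 drops to a single bond, and N3-N5 drops to a single bond. N3 is the azide nitrogen that carries the methyl group, N5 is the middle nitrogen and N2 the terminal one. On the alkene, C8 carries two methyl groups, while C7 carries one hydrogen and a ring of four carbons. The new bonds join these ends, so the product holds a five-membered ring of N3, N5, N2, C8 and C7.

The step drawn here, read from left to right, is a 1,3-dipolar cycloaddition of an azide to an alkene.

Where was the geometry found? The saddle point and the minima on both sides were optimised at B3LYP-D3(BJ)/def2-SVP, and at the saddle point the reacting atoms form a ring of five atoms. Every other level named below is a single point on those geometries.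

How high is the saddle point at the level of its own geometry? One convention comes ahead of the answer: what follows is electronic energy at B3LYP-D3(BJ)/def2-SVP in the gas phase, with each barrier counted from the separated molecules, wherever nothing else is named. The step faces a barrier of 14.3 kcal/mol at B3LYP-D3(BJ)/def2-SVP in the gas phase, in electronic energy, above the separated molecules.

What does each other level make of this saddle point? Take the functionals one after another, and the basis sets within each. A second functional on the basis set of the geometry gives a barrier of 14.7 kcal/mol at PBE0-D3(BJ)/def2-SVP//B3LYP-D3(BJ)/def2-SVP in the gas phase, in electronic energy, above the separated molecules. A third functional on that basis set gives a barrier of 18.3 kcal/mol at ωB97X-D/def2-SVP//B3LYP-D3(BJ)/def2-SVP in the gas phase, in electronic energy, above the separated molecules. That third functional on another basis set gives a barrier of 19.4 kcal/mol at ωB97X-D/6-311+G(d,p)//B3LYP-D3(BJ)/def2-SVP in the gas phase, in electronic energy, above the separated molecules. On one further basis set, the step has a barrier of 22.8 kcal/mol at ωB97X-D/def2-TZVP//B3LYP-D3(BJ)/def2-SVP in the gas phase, in electronic energy, above the separated molecules.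

And the product, set against the separated reactants? The level of the geometry gives a reaction energy of -30.2 kcal/mol at B3LYP-D3(BJ)/def2-SVP in the gas phase, in electronic energy, between the separate, relaxed molecules of the two sides. In the order used for the barriers, the next single point gives a reaction energy of -37.4 kcal/mol at PBE0-D3(BJ)/def2-SVP//B3LYP-D3(BJ)/def2-SVP in the gas phase, in electronic energy, between the separate, relaxed molecules of the two sides. Then comes a reaction energy of -38.1 kcal/mol at ωB97X-D/def2-SVP//B3LYP-D3(BJ)/def2-SVP in the gas phase, in electronic energy, between the separate, relaxed molecules of the two sides. After it stands a reaction energy of -35.8 kcal/mol at ωB97X-D/6-311+G(d,p)//B3LYP-D3(BJ)/def2-SVP in the gas phase, in electronic energy, between the separate, relaxed molecules of the two sides. The last single point gives a reaction energy of -31.7 kcal/mol at ωB97X-D/def2-TZVP//B3LYP-D3(BJ)/def2-SVP in the gas phase, in electronic energy, between the separate, relaxed molecules of the two sides.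

How far does each single-point barrier stand from the barrier at the level of the geometry? Take the levels in the same order once more. To begin with, set against B3LYP-D3(BJ)/def2-SVP, PBE0-D3(BJ)/def2-SVP//B3LYP-D3(BJ)/def2-SVP moves the barrier, counted from the separated molecules, by 0.4 kcal/mol: the two values count as about the same; both barriers are in electronic energy in the gas phase. Next in line, set against B3LYP-D3(BJ)/def2-SVP, ωB97X-D/def2-SVP//B3LYP-D3(BJ)/def2-SVP raises the barrier, counted from the separated molecules, by 4.0 kcal/mol; both barriers are in electronic energy in the gas phase. With the second basis set of that series, set against B3LYP-D3(BJ)/def2-SVP, ωB97X-D/6-311+G(d,p)//B3LYP-D3(BJ)/def2-SVP raises the barrier, counted from the separated molecules, by 5.1 kcal/mol; both barriers are in electronic energy in the gas phase. And for the final single point, set against B3LYP-D3(BJ)/def2-SVP, ωB97X-D/def2-TZVP//B3LYP-D3(BJ)/def2-SVP raises the barrier, counted from the separated molecules, by 8.5 kcal/mol; both barriers are in electronic energy in the gas phase.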